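A: What kind of step is this, and how do I read it atom by atom: `COC(=O)C[C:3]#[N+:6][S-:4].[CH2:8]=[O:1]>>COC(=O)C[C:3]1=[N:6][S:4][CH2:8][O:1]1`?

B: The step drawn here, read from left to right, is a 1,3-dipolar cycloaddition of a nitrile sulfide to a carbonyl group.

Take it slowly, and start at the reactant end, where two separate molecules stand on the left of the arrow. In the nitrile sulfide, C3 is triple-bonded to N6, and N6 is bonded to S4. N6 carries a formal plus charge and S4 a formal minus charge. C3 also holds a methylene group, and that group leads on to the ester group. In the carbonyl partner, C8 bears two hydrogens and is double-bonded to O1.

Now read the right side of the arrow. The drawn product holds a five-membered ring, and its formal charges are gone. Going round the ring from C3, you meet N6, S4, C8 and O1, and then you are back at C3. The chain C3, N6, S4 has two ends, and the double bond C8-O1 has two ends as well. Each end of the chain takes one new partner: C3 takes O1, and S4 takes C8. Two bonds form, C3-O1 and S4-C8. C3-N6 is drawn triple on the left and double on the right, and O1-C8 drops to a single bond. The ester group stands outside all of these changes as drawn.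

We need two conventions for the numbers. For the bonds, the bond orders are of Wiberg's kind, in the IAO basis. For the energies, energies are given in electronic energy at B3LYP-D3(BJ)/def2-SVP in the gas phase and a barrier is counted from the complex of the two partners, unless something else is named. Positions on the path are counted within the stretch in which the bonds change.

Look at the pairs C3 and O1, S4 and C8. 4% into the stretch of the path in which the bonds change, the electronic energy at B3LYP-D3(BJ)/def2-SVP in the gas phase stands at 2.2 kcal/mol above the complex of the two partners; C3-O1 is 2.56 Å long (bond order 0.03), S4-C8 is 2.90 Å long (0.12).

Where does the transition state lie? 49% of the stretch of the path in which the bonds change lies before the transition state.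

How high does it stand? The calculation gives an 8.6 kcal/mol barrier at B3LYP-D3(BJ)/def2-SVP in the gas phase, in electronic energy, above the complex of the two partners. Beside it stands an 8.5 kcal/mol barrier at ωB97M-V/def2-TZVP//B3LYP-D3(BJ)/def2-SVP in the gas phase, in electronic energy, above the complex of the two partners.

How far along is the transition state by its bond orders? The two forming bonds have made 33% of their change in bond order at the transition state, on average: by that measure (under 40% early, over 60% late) it is early; where it lies on the way, in per cent of the stretch, is another measure. Along the path the bonds change in one stage.

Now turn to C3-O1 and S4-C8 beyond the transition state. 74% into the stretch of the path in which the bonds change, the electronic energy at B3LYP-D3(BJ)/def2-SVP in the gas phase stands at 2.0 kcal/mol below the complex of the two partners; C3-O1 is 1.64 Å long (bond order 0.70), S4-C8 is 2.32 Å long (0.71).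

The path goes on beyond the point at 74% of that stretch: the energy there is still 26.7 kcal/mol above the minimum at the product end of the path. For the whole step, the calculation finds a -28.7 kcal/mol reaction energy at B3LYP-D3(BJ)/def2-SVP in the gas phase, in electronic energy, between the minima at the two ends of the path. For steps much like this one the more reliable ωB97M-V/def2-TZVP puts the reaction energy about 10 kcal/mol lower than B3LYP-D3(BJ)/def2-SVP does, which would make it about -39 kcal/mol for this step.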